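The bonds to be made and broken can be read from `COC[C:2](=[CH2:5])[CH2:6][O:9][C:1](OC)=[S:7]>>COC[C:2]([CH2:5][S:7][C:1](OC)=[O:9])=[CH2:6]`: S7-C5 forms and O9-C6 breaks. As drawn, from left to right, this step is a [3,3] rearrangement of an O-allylic thiono compound to the S-allylic thiolo compound, drawn as one step. The reactant `[CH2:5]=[C:2](COC)[CH2:6][O:9][C:1](=[S:7])OC` is one neutral open-chain molecule whose allylic unit is joined through O9 to C1, with S7 standing on C1 as a thiocarbonyl sulfur. The product `[CH2:6]=[C:2](COC)[CH2:5][S:7][C:1](=[O:9])OC` is one neutral open-chain molecule of the same atoms, an isomer of the reactant, whose allylic unit is joined through S7 to C1, with O9 standing on C1 as a carbonyl oxygen. C5 and C6 are the two ends of the allylic unit, with C2 between them. On the reactant side C5 is the terminal methylene of the carbon-carbon double bond, and C6 is the methylene that carries O9. On the product side C6 is the terminal methylene, and C5 is the methylene that carries S7. At the thiocarbonyl carbon, S7-C1 drops to a single bond and C1-O9 rises to a double bond. In the allylic unit, C2-C5 drops to a single bond and C6-C2 rises to a double bond. A methoxy group sits at C1, and a methoxymethyl group sits at C2. A reaction energy here is the product side's energy less the reactant side's, taken between the reactant and the product, each at its lowest located minimum; in this class one molecule becomes another; energies, geometries and harmonic frequencies alike come from B3LYP-D3(BJ)/def2-SVP, gas phase; 298.15 K, every species an ideal gas at 1 atm. A correction of -1.2 kcal/mol leads from this step's reaction energy of -15.3 kcal/mol in electronic energy to -16.5 kcal/mol in free energy. The number of molecules stays the same, so translation and nearly all rotation carry over: the entropy term alone comes to -0.6 kcal/mol; the rest of the correction, -0.6 kcal/mol, is zero-point energy and thermal enthalpy. For the 14,077 computed steps of whatever class in which one molecule becomes another, the largest with 26 non-hydrogen atoms, the median of the corrections is 0.0 kcal/mol and four in five fall between -1.7 kcal/mol and +2.8 kcal/mol; where no class is known, nothing is added to the electronic reaction energy; keep a margin of 2.8 kcal/mol. For the 344 steps counted in this class alone the correction has a median of -1.0 kcal/mol and spans -1.8 kcal/mol to -0.2 kcal/mol in four cases of five; this step's own correction lies inside that range. To estimate the reaction energy in free energy of a further step of this class, take 1.0 kcal/mol off its electronic reaction energy and allow 0.8 kcal/mol (how far that range reaches from its median); the margins told here describe the correction's spread, not the reaction energy's accuracy. Worked on this step, the rule by the count of molecules keeps -15.3 kcal/mol; computed: -16.5 kcal/mol; 1.2 kcal/mol apart, inside the count's margin of 2.8 kcal/mol. The class's rule yields -15.3 kcal/mol less 1.0 kcal/mol, that is -16.3 kcal/mol, and leaves 0.2 kcal/mol to the computed -16.5 kcal/mol: inside the class's margin of 0.8 kcal/mol; on this step the class's rule is the closer of the two.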